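Begin with the ring of five reacting atoms at the saddle point, and read it off the reaction as drawn: `CC(C)/[CH:7]=[S+:1]/[O-:4].CC(=O)OC[C:2]#[C:6]C>>CC(=O)OC[C:2]1=[C:6](C)[O:4][S:1][C@@H:7]1C(C)C`. As drawn, from left to right, this step is a 1,3-dipolar cycloaddition of a sulfine (a thiocarbonyl oxide) to an alkyne. Which atoms make up that ring? Go round it from C7 to S1, on to O4, then to C6, then to C2 and back to C7. Three of those links exist already in the drawn reactants, and two do not.

Take the sulfine, `CC(C)/[CH:7]=[S+:1]/[O-:4]`. C7 carries one hydrogen and an isopropyl group, and it is doubly bonded to S1. S1 is bonded to O4 as well, and the drawing puts a formal positive charge on S1 and a formal negative charge on O4.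

Now the alkyne, `C[C:6]#[C:2]COC(C)=O`. Its triple bond joins C2 and C6. What sits on each end? C6 bears a methyl group. C2 bears a methylene group, and that methylene carries the oxygen of an acetate ester. You find the ester group one atom away from C2, and none of its own bonds stands among those that change.

What happens between the two molecules? Two bonds form, and none breaks. C7-C2 forms, a new bond from the sulfine carbon to the alkyne carbon with the methylene group. O4-C6 forms, a new bond from the sulfine oxygen to the alkyne carbon with the methyl group. C7-S1 drops to a single bond. C2 and C6 stay bonded to each other, by a triple bond in the alkyne and by a double bond in the product, `CC(=O)OCC1=C(C)OS[C@@H]1C(C)C`.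

Read that product along its ring, which has five members. O4 is bonded to C6 and S1, and S1 is bonded to O4 and C7. C7 keeps its hydrogen and its isopropyl group, and it is drawn as a stereocentre next to C2. C2 keeps the methylene group with the ester, and C6 keeps its methyl group. The formal charges of the sulfine are gone from the drawing.

Energies are electronic, at B3LYP-D3(BJ)/def2-SVP in the gas phase, counted from the complex of the two partners; how far a bond has come means the share made of its change in Wiberg bond order between the path's two ends. The barrier comes to 21.0 kcal/mol, the reaction energy to -57.9 kcal/mol. The saddle point in numbers: C7-C2 2.25 Å (bond order 0.33) and O4-C6 2.18 Å (bond order 0.27). On the mean the two forming bonds have come 29% of their way at the saddle point; the 405 steps of its class computed alike show a median of 30%, eight of ten between 28% and 31%: this step lies at the lower edge of that span, within a point of its end. These steps split at their median reaction energy, -57.5 kcal/mol: the more downhill half has its saddle points at a median of 29%, the other half at 30%: within a point of each other: in this class the two halves do not part; this step is of the more downhill half. Beside two other classes computed alike, from the most downhill on, each with its median reaction energy and the median of how far the bonds have come at its saddle points: this step's own class, 405 steps: -57.5 kcal/mol, 30%; 66 steps of the kind a transfer of two hydrogens from formic acid to a carbonyl group, drawn as one step: -17.7 kcal/mol, 42%; 34 steps of the kind a Nazarov cyclisation: -2.8 kcal/mol, 45%. Within 2 points of the median of this step's class: there lie eight of ten or more of its steps, and so much a next step of the class has to allow for. The def2-SVP basis is too small for the bonds of oxidised sulfur. On the same geometries the more reliable ωB97M-V/def2-TZVP gives this step a barrier of 27.7 kcal/mol and a reaction energy of -49.0 kcal/mol. At ωB97M-V/def2-TZVP the median reaction energy for this step's class would be about -50 kcal/mol in place of -57.5 kcal/mol.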